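`O=C1CC[N+:2](=[CH2:3])[N-:9]1.Fc1c(F)c(F)c(C[C:7]#[CH:4])c(F)c1F`

Two new bonds have to be made, C3-C4 and N9-C7, in the reaction `O=C1CC[N+:2](=[CH2:3])[N-:9]1.Fc1c(F)c(F)c(C[C:7]#[CH:4])c(F)c1F>>O=C1CC[N:2]2[CH2:3][CH:4]=[C:7](Cc3c(F)c(F)c(F)c(F)c3F)[N:9]12`. No bond is drawn as breaking outright: C3-N2 drops to a single bond, and C4-C7 goes from a triple to a double bond.

As drawn, from left to right, this step is a 1,3-dipolar cycloaddition of an azomethine imine to an alkyne.

Start with the partner on the left. It is a five-membered ring of two nitrogens, a carbonyl carbon and two methylene carbons. N2 carries the formal positive charge and a double bond to the methylene carbon C3, which stands outside the ring. N9 carries the formal negative charge and is bonded to the carbonyl carbon. N2 stands between C3 and N9, so the chain C3, N2, N9 offers two ends to the two alkyne carbons.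

The other partner is a terminal alkyne. C4 bears a hydrogen, and C7 bears a methylene group that links it to a benzene ring with five fluorine atoms.

The product holds two five-membered rings that share a nitrogen-nitrogen bond. The old ring keeps its carbonyl group, and the new ring holds one carbon-carbon double bond. C3 remains a methylene carbon, now between N2 and C4, and the fluorinated ring stays linked to C7.

What follows is electronic energy at B3LYP-D3(BJ)/def2-SVP in the gas phase, with each barrier counted from the complex of the two partners, wherever nothing else is named. The bond orders are of Wiberg's kind, in the IAO basis. The atoms to watch are C3 and C4 at one end of the new ring, and N9 and C7 at the other. 3% of the way along the stretch of the path in which the bonds change, the electronic energy at B3LYP-D3(BJ)/def2-SVP in the gas phase lies 8.1 kcal/mol above the complex of the two partners; C3-C4 measures 2.63 Å (bond order 0.07), N9-C7 measures 2.66 Å (0.05).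

Where does the transition state lie? The transition state lies at 33% of the stretch of the path in which the bonds change. The calculation finds a 14.7 kcal/mol barrier in electronic energy above the complex of the two partners at B3LYP-D3(BJ)/def2-SVP in the gas phase. Beside it stands a 17.1 kcal/mol barrier in electronic energy above the complex of the two partners at ωB97M-V/def2-TZVP//B3LYP-D3(BJ)/def2-SVP in the gas phase.

Is this transition state early or late? Early or late is judged here by the bond orders: on average the two forming bonds have come 27% of their way at the transition state (early under 40%, late over 60%), which makes it early; the place on the way, in per cent of the stretch, is a second measure.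

Do C3-C4 and N9-C7 change together or one after the other? Along the path C3-C4 changes before N9-C7.

Where along the stretch does each forming bond pass the midpoint of its change? C3-C4 has made half of its change by 42% of the stretch of the path in which the bonds change, and N9-C7 has made half of its change by 63% of that stretch. Along the path the bonds change in one stage.

Past the saddle point, look again at C3 with C4 and at N9 with C7. 96% of the way along the stretch of the path in which the bonds change, the electronic energy at B3LYP-D3(BJ)/def2-SVP in the gas phase lies 35.2 kcal/mol below the complex of the two partners; C3-C4 measures 1.53 Å (bond order 1.00), N9-C7 measures 1.55 Å (0.95).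

From the point at 96% of that stretch the energy has 14.2 kcal/mol yet to fall to the minimum at the product end of the path. The calculation gives the step as a whole a reaction energy of -49.4 kcal/mol in electronic energy between the minima at the two ends of the path at B3LYP-D3(BJ)/def2-SVP in the gas phase.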